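Drawn structures: `C[S@@+]([O-])C[C@H](CS)NC(=O)c1ccc(-[c:5]2[n:6][n:2][c:11](C)[n:9][n:7]2)cc1.[CH:3]1[C@@H]2CC[C@H]([CH:4]=1)C2>>C[S@@+]([O-])C[C@H](CS)NC(=O)c1ccc([C@@:5]23[N:6]=[N:2][C@@:11](C)([N:9]=[N:7]2)[C@@H:4]2[C@H]4CC[C@H](C4)[C@H:3]32)cc1`.

In kind, the step is a cycloaddition of an alkene to a tetrazine, as far as the bicycle that still holds nitrogen.

Reading the left side: the substrate has a ring of C5, N6, N2, C11, N9 and N7, with a para-substituted aryl group on C5 and a methyl group on C11. The aryl group carries an amide, and the amide nitrogen carries the side chain with the thiol and the charged sulfur-oxygen unit. In the norbornene, C3 and C4 are the alkene carbons. Going across to the right side, C5-C3 and C11-C4 form. C3-C4 becomes single, N2-N6 and N7-N9 rise to double bonds, and N6-C5, C5-N7, C11-N2 and C11-N9 drop to single bonds. In the product, C5 keeps its aryl group and C11 keeps its methyl group.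

The forecaster was given the drawings, the bonds that change, the method and the questions, and no number. The forecaster thought the norbornene alkene and the low-lying acceptor orbital of the ring would both favour an early transition state and hold the barrier down. It expected the aryl group on C5 to make the ring slightly poorer in electrons and the methyl group on C11 to donate slightly. The forecaster reasoned that an electronic energy counted from separated molecules would carry no entropy penalty. It also expected dispersion attraction between the partners to offset much of the distortion cost.

The forecaster expected both forming bonds to be long, as an early transition state should have them. It reasoned that the near-symmetric alkene left any difference to the ring substituents. The forecaster reasoned that the aryl group would have to twist and lose conjugation as C5 pyramidalised, so closing at C5 should be the harder. Attack at C11 was thought to push negative charge into the ring, where the aryl-bearing side could stabilise it. The forecaster therefore expected C11-C4 to be slightly shorter than C5-C3.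

A word on the energies: the measure is gas-phase electronic energy, from the isolated molecules.

Behind geometries and energies stands OrbMol v2, a neural network potential. The potential imitates ωB97M-V/def2-TZVPD. A small network trained on like steps at the potential's target DFT level corrected both geometries and energies.

The calculation finds a 7.9 kcal/mol barrier for this step. The barrier comes from a single initial conformer.

The blind forecast of 6.5 kcal/mol for the barrier lay 1.4 kcal/mol too low.

For the step as a whole there is a reaction energy of -29.0 kcal/mol between the separate, relaxed molecules of both sides.

Now the saddle point itself. For how far the bonds have changed, GFN2-xTB yielded charges and Wiberg bond orders. Of the new carbon-carbon bonds, the computed structure shows C5-C3 with a bond order of 0.26 at the transition state and C11-C4 with a bond order of 0.30. At the alkene it has C3-C4 with a bond order of 1.52. Around C5 the ring shows N6-C5 with a bond order of 1.25 and C5-N7 with a bond order of 1.22. Around C11 it shows C11-N2 with a bond order of 1.25 and C11-N9 with a bond order of 1.22. Between the nitrogens stand N2-N6 with a bond order of 1.51 and N7-N9 with a bond order of 1.55.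

On to the distances. The aryl side has C5-C3 at 1.56 Å at the path's end and a C5-C3 distance of 2.20 Å at the saddle.

The forecast of 2.28 Å for C5-C3 ended up 0.08 Å too long.

The methyl side has C11-C4 measuring 1.55 Å at the path's end and a C11-C4 distance of 2.15 Å at the transition state.

The forecast of 2.22 Å for C11-C4 lay 0.07 Å too long.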